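On seeing the structures, the forecaster thought of an elimination inside a small ring. The reactant `[H]/N=[C:5]1\[C-:6](O)[C@@H:9](N)[N@H+:4]1O` is drawn as a four-membered ring made of N4, C5, C6 and C9. C6 carries a formal negative charge and a hydroxyl group. N4 carries a formal positive charge, a hydrogen and a hydroxyl group. C9 lies between the two and bears an amino group. In the product `[H]/N=C(NO)\C(O)=C\N` the ring is open and both formal charges are gone.

The forecaster reasoned that the lone pair on C6 would swing toward C9 and push N4 out as a leaving group that is already cationic. It reasoned that opening the ring and cancelling the opposite charges should drive the step, and that the new double bond would be stabilised by conjugation with the imine on C5. In the forecaster's mistaken view the carbanion, which is in fact stabilised by conjugation with that imine as an aza-enolate, had scant stabilisation to give up on the way. A shallow barrier was therefore expected. The saddle point should then come after only a slight stretch of the bond between N4 and C9.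

The geometry comes next. At its starting minimum the optimised structure has N4-C9 measuring 1.63 Å at the reactant end of the path, and the saddle point has N4-C9 measuring 1.92 Å at the transition state. On that distance, the forecast of 1.95 Å for N4-C9 came out 0.03 Å too long, which counts as a hit.

A length alone leaves open how much bonding remains, and here a convention is needed: by bond order is meant the Wiberg bond order in the IAO basis, by charge the IAO charge, at B3LYP-D3(BJ)/def2-SVP. The ring of four reacting atoms then shows N4-C9 with a bond order of 0.45 at the transition state, beside C6-C9 with a bond order of 1.04 and C5-C6 with a bond order of 1.35. Expressed as progress, N4-C9 has made 38% of its change in bond order. The charges of the two atoms that part can be followed along the same stretch. The calculation assigns N4 with a charge of 0.03 e at the reactant end of the path and C9 with a charge of 0.10 e. At the top of the path it finds N4 with a charge of -0.07 e at the transition state and C9 with a charge of 0.11 e. As to the course of the opening, the path runs in one stage. Where the saddle point lies along that course is the next question: the blind forecast that the transition state would be early holds: the saddle point is early.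

The energies remain, and they need their convention too: unless something else is named, an energy here is an electronic energy at ωB97M-V/def2-TZVP on geometries from B3LYP-D3(BJ)/def2-SVP in the gas phase, and a barrier is counted from the minimum at the reactant end of the path. From one end of the path to the other, the ring opening comes with a reaction energy of -42.3 kcal/mol in electronic energy between the minima at the two ends of the path at ωB97M-V/def2-TZVP//B3LYP-D3(BJ)/def2-SVP in the gas phase. The climb to the saddle point comes out as a 4.1 kcal/mol barrier in electronic energy above the minimum at the reactant end of the path at ωB97M-V/def2-TZVP//B3LYP-D3(BJ)/def2-SVP in the gas phase. The blind forecast of 6.0 kcal/mol for the barrier in electronic energy above the minimum at the reactant end of the path at ωB97M-V/def2-TZVP//B3LYP-D3(BJ)/def2-SVP in the gas phase came out 1.9 kcal/mol too high, which counts as a hit.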